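Start with the groups on the reacting atoms, as you see them in this drawing: `C[S@:3]([CH2:6][CH:4]=[CH2:7])=[N:1]C(=O)c1ccccc1>>C[S:3][N:1](C(=O)c1ccccc1)[CH2:7][CH:4]=[CH2:6]`. As drawn, from left to right, this step is a [2,3] rearrangement of an allyl sulfilimine to an N-allyl sulfenamide. What does the left-hand molecule hold? Sulfur S3 carries a methyl group, the methylene carbon C6 and a double bond to N1, and N1 carries a benzoyl group. C6 is bonded to C4, a carbon with one hydrogen, and C4 is double-bonded to the terminal methylene carbon C7. S3 is drawn with a fixed configuration, and it is the one stereocentre of this molecule. And the right-hand molecule? Here N1 has three partners: S3, the carbonyl carbon of the benzoyl group and C7. S3 carries the methyl group and a single bond to N1, with no stereocentre left in the drawing. The three-carbon chain hangs from nitrogen by C7, and its free end, C6, is a terminal methylene carbon. Which bonds are new, and which are gone? C7-N1 forms, and C6-S3 breaks. Inside the chain, C4-C6 rises to a double bond and C7-C4 drops to a single bond. The sulfur-nitrogen bond is drawn double on the left and single on the right. The energies are electronic, in the gas phase; by reaction energy is meant the difference between the reactant and the product, each at its lowest located minimum; the geometries come from B3LYP-D3(BJ)/def2-SVP and stay the same at both levels. This step's reaction energy reads -21.8 kcal/mol at B3LYP-D3(BJ)/def2-SVP and -15.3 kcal/mol at ωB97M-V/def2-TZVP: the reaction energy shifts by +6.5 kcal/mol. Over 70 counted steps of this class, the shift has a median of +6.8 kcal/mol, eight of ten from +5.8 kcal/mol to +8.2 kcal/mol; among those counted, this step lies inside that span. For a further step of this class, add 6.8 kcal/mol to the value at B3LYP-D3(BJ)/def2-SVP, and the result estimates that step's reaction energy at ωB97M-V/def2-TZVP, allowing 1.4 kcal/mol, as far as that span reaches from the median; the margin is on the shift between the two levels alone, not on how accurate either level is. Worked on this step, -21.8 kcal/mol plus 6.8 kcal/mol makes -15.0 kcal/mol; the value computed at ωB97M-V/def2-TZVP is -15.3 kcal/mol, 0.3 kcal/mol away, inside the margin; the rule aside, 6.5 kcal/mol separates the value at B3LYP-D3(BJ)/def2-SVP from the value at ωB97M-V/def2-TZVP.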